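Which bonds have to break when `c1ccc(-[c:7]2[n:1][n:9][n:5](-c3cccnc3)[n:2]2)cc1>>c1ccc([C:7]#[N+:2][N-:5]c2cccnc2)cc1.[N:1]#[N:9]` runs from left to right, and what does each reacting atom bear at the end?

C7-N1 and N5-N9 are the two bonds that have to break, and both belong to the five-membered ring on the left. The step drawn here, read from left to right, is a loss of dinitrogen from a 2,5-disubstituted tetrazole to a nitrile imine.

Go round that ring slowly. It holds one carbon and four nitrogens: C7 is bonded to N1 and to N2, N1 to N9, N9 to N5, and N5 closes the circuit back to N2. Three of these ring atoms, N1, N9 and N2, carry neither a substituent nor a hydrogen. C7 bears a phenyl ring. N5 bears a pyridine ring, attached through a carbon that has one further ring carbon between it and the pyridine nitrogen.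

Now look at where the two breaking bonds lie. N1 and N9 are neighbours, and C7-N1 and N5-N9 are the two ring bonds that tie this pair to the rest of the ring. Cutting both releases the pair, so one molecule gives two, and the five-membered ring is gone. N1 and N9 leave as dinitrogen, with N9-N1 drawn as a triple bond. The other three ring atoms stay joined as an open chain, in which C7-N2 is drawn as a triple bond. C7 now bears the phenyl ring and N2, N2 carries a formal positive charge, and N5 carries a formal negative charge and the pyridine ring.

On geometries from B3LYP-D3(BJ)/def2-SVP throughout: electronic energies in the gas phase, with barriers from the reactant at its lowest located minimum. At B3LYP-D3(BJ)/def2-SVP this step's barrier is 37.1 kcal/mol, at B3LYP-D3(BJ)/def2-TZVP 33.6 kcal/mol: a move by -3.5 kcal/mol. Over 125 steps of the class, computed alike, that change has a median of -3.5 kcal/mol; its middle eight tenths run from -3.8 kcal/mol to -3.2 kcal/mol: this step lies inside that span. In eight of ten or more of these steps the class's median, added to the barrier at B3LYP-D3(BJ)/def2-SVP, gave the barrier at B3LYP-D3(BJ)/def2-TZVP to within 0.3 kcal/mol: on a next step of the class computed alike allow for that much. For this step the sum is 33.6 kcal/mol and the barrier at B3LYP-D3(BJ)/def2-TZVP 33.6 kcal/mol: 0.0 kcal/mol apart, within the allowance.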